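The reactant is `N#[C:2]/[NH+:8]=[C-:4]\[CH:6]=[C:7]=[NH:9]`. A cyano group hangs on N8 through its carbon C2. N8 also bears a hydrogen and a formal positive charge, and it is drawn with a double bond to C4, which carries the formal negative charge. C4 is joined to C6, a carbon with one hydrogen, and C6 to C7, the central carbon of a cumulated unit that ends in N9 with its hydrogen.

The product is `[H]/[N:9]=[C:7](\[C:2]#N)[CH:6]=[C:4]=[NH:8]`. Here the cyano group stands on C7, and the cumulated unit has moved to the other end of the chain, with C4 in its middle and N8 at its end. The formal charges are gone.

Reading one drawing against the other, the cyano carbon changes its place. C7-C2 forms and N8-C2 breaks. Along the chain, C6-C4 rises to a double bond and C7-C6 drops to a single bond. At the transition state C2, N8, C4, C6 and C7 make up a ring of five atoms, while N9 stays outside it.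

Three questions are open. Where do the atoms stand at the start of the stretch in which the bonds change, and near its end? Where on that stretch is the top of the climb, and how high is it? Do the two bonds to C2 change together or one after the other?

Two conventions come in before any value: the level is B3LYP-D3(BJ)/def2-SVP in the gas phase and the energies are given in electronic energy, unless something else is named; a barrier is counted from the minimum at the reactant end of the path. Also, the bond orders are of Wiberg's kind, in the IAO basis.

The thing to look at near the reactant end is the gap between C7 and the cyano carbon, beside the bond that still ties this carbon to N8. In the calculation, 2% into the stretch of the path in which the bonds change, the electronic energy at B3LYP-D3(BJ)/def2-SVP in the gas phase stands at 11.8 kcal/mol above the minimum at the reactant end of the path; C7-C2 is 2.28 Å long (bond order 0.09), N8-C2 is 1.38 Å long (1.08).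

Next comes the position of the top. On the computed path, the transition state comes at 33% of the stretch of the path in which the bonds change. By the same measure, judged by how far the bond changes have come, the transition state is early.

How high is it? The saddle point stands for a barrier of 23.2 kcal/mol in electronic energy above the minimum at the reactant end of the path at B3LYP-D3(BJ)/def2-SVP in the gas phase. A single-point energy on the same geometry yields a barrier of 30.6 kcal/mol in electronic energy above the minimum at the reactant end of the path at ωB97M-V/def2-TZVP//B3LYP-D3(BJ)/def2-SVP in the gas phase.

Beyond the top, the same two distances are worth a second look, now with the cyano carbon nearer its new partner. There, 74% into the stretch of the path in which the bonds change, the electronic energy at B3LYP-D3(BJ)/def2-SVP in the gas phase stands at 8.6 kcal/mol above the minimum at the reactant end of the path; C7-C2 is 1.54 Å long (bond order 0.93), N8-C2 is 1.88 Å long (0.31).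

What remains is the sequence of the two bonds at C2. The bond orders followed over the whole path settle it: along the path C7-C2 changes before N8-C2.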